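`O=[C:5]=[CH:2]F.c1ccc(CC[CH:7]=[O:3])cc1`

The bonds to account for are C2-C7, C5-O3, C2-C5 and C7-O3, and the reaction that calls for them is `O=[C:5]=[CH:2]F.c1ccc(CC[CH:7]=[O:3])cc1>>O=[C:5]1[C@H:2](F)[C@H:7](CCc2ccccc2)[O:3]1`. C2-C7 forms, a new carbon-carbon bond. C5-O3 forms, a new carbon-oxygen bond. C2-C5 drops to a single bond, and C7-O3 drops to a single bond. Two bonds form and none breaks.

What does each reactant bring? One reactant is fluoroketene. In it C2 carries the fluorine and one hydrogen, and C5 stands between C2 and an unlabelled oxygen, with a double bond on each side. The other reactant is an aldehyde. In it C7 carries one hydrogen, a double bond to O3, and a chain of two methylene groups that ends in a phenyl ring.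

What does the product look like? C2 is now joined to C7, and O3 to C5, while C2 stays joined to C5 and C7 stays joined to O3, so a ring closes. The product is a lactone with a four-membered ring. Going round that ring, one meets C5, C2, C7 and O3.

What stays as it was? The unlabelled oxygen keeps its double bond to C5, and this is the carbonyl group of the lactone. The fluorine stays on C2, and the chain with its phenyl ring stays on C7. Each of these two carbons also keeps its hydrogen.

How does each labelled atom end up? C2 and C7 each start with three neighbours and end with four, and in the product each bears four different groups, so the drawn product has two stereocentres. C5 starts with two neighbours and ends with three. O3 starts with one neighbour and ends with two.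

How high is the saddle point between these reactants and this product?

Energies are electronic, at B3LYP-D3(BJ)/def2-SVP; the barrier is counted from the complex of the two partners; each number in a solvent rests on single points at the gas-phase geometries and is set against the gas phase; 0.5 kcal/mol or less counts as about the same. The calculation finds for this step a barrier of 16.7 kcal/mol in the gas phase.

Acetonitrile lowers the barrier by 1.4 kcal/mol in the conductor-like model and lowers it by 1.8 kcal/mol in SMD. Toluene lowers the barrier by 0.7 kcal/mol in the conductor-like model and lowers it by 0.9 kcal/mol in SMD. Of the two solvents in the conductor-like model, acetonitrile gives the lower barrier, by 0.7 kcal/mol.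

By charge is meant the IAO charge. The labelled atoms are C2 and C5 of the ketene and C7 and O3 of the aldehyde, and at them C2-C7 forms, C5-O3 forms, C2-C5 drops to a single bond and C7-O3 drops to a single bond. At the transition state the labelled atoms bear about as much charge, signs aside, as at the reactant end of the path. Take 100 steps computed alike whose labelled atoms bear about as much charge, signs aside, at the transition state: acetonitrile in the conductor-like model lowers the barrier in 47 of them, leaves it about the same in 35 and raises it in 18; this step is among the 47 with the lower barrier; in SMD acetonitrile lowers this step's barrier.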